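Two four-membered rings as drawn, the isopropyl member and then the phenoxy member: `CC(C)[C@@H:5]1[C:8](=O)[CH:2]=[C:6]1Cl` and `O=[C:8]1[CH:2]=[C:6](Cl)[C@@H:5]1Oc1ccccc1`. In each, C8 carries the carbonyl oxygen, C2 carries one hydrogen, C6 carries the chlorine, and C5 carries the group that varies. C2 and C6 share the ring double bond. So the one change stands directly on C5, an atom that loses a bond. The isopropyl group reaches C5 through a carbon, the phenoxy group through its oxygen. C8-C5 breaks, C8-C2 rises to a double bond, C6-C5 rises to a double bond, and C2-C6 drops to a single bond. The open forms are `CC(C)/C=C(\Cl)C=C=O` and `O=C=C/C(Cl)=C/Oc1ccccc1`.

The forecaster reasoned that the breaking C8-C5 bond would open an empty antibonding combination to a group rotating outward. It reasoned that the phenoxy oxygen would push a lone pair into that weakening bond. The forecaster judged that oxygen a stronger donor than an alkyl carbon. The isopropyl group would offer only weak donation from its own bonds. The forecaster expected the phenoxy member to have the lower barrier and put a number on the gap.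

The level is ωB97M-V/def2-TZVP//B3LYP-D3(BJ)/def2-SVP in the gas phase and the energies are given in electronic energy, unless something else is named; a barrier is counted from the minimum at the reactant end of the path. The blind forecast that the phenoxy member would have the lower barrier holds: the barrier in electronic energy above the minimum at the reactant end of the path at ωB97M-V/def2-TZVP//B3LYP-D3(BJ)/def2-SVP in the gas phase for the phenoxy member, 23.2 kcal/mol, is lower than that for the isopropyl member, 26.4 kcal/mol. Now the margin: the blind forecast of 5.0 kcal/mol for the gap by which the phenoxy member would lie below the other, both barriers taken in electronic energy above the minimum at the reactant end of the path at ωB97M-V/def2-TZVP//B3LYP-D3(BJ)/def2-SVP in the gas phase, came out 1.8 kcal/mol too large, which counts as a hit. Side by side, the barrier in electronic energy above the minimum at the reactant end of the path at ωB97M-V/def2-TZVP//B3LYP-D3(BJ)/def2-SVP in the gas phase of the isopropyl member lies 3.2 kcal/mol above that of the phenoxy member.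

On to the transition states. The bond to ask about is C8-C5, with C5 carrying the changed group. The bond orders are of Wiberg's kind, in the IAO basis, at B3LYP-D3(BJ)/def2-SVP. For that bond, the share of its change in bond order that C8-C5 has made at the transition state of the phenoxy member, 57%, and that at the transition state of the isopropyl member, 56%, are about the same. The transition state is central in both members. Where the step ends: the reaction energy in electronic energy between the minima at the two ends of the path at ωB97M-V/def2-TZVP//B3LYP-D3(BJ)/def2-SVP in the gas phase for the phenoxy member, 0.4 kcal/mol, and that for the isopropyl member, 0.3 kcal/mol, are about the same.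

Last look, on how the effect hangs on the method: the calculation also gives a barrier for the isopropyl member of 23.3 kcal/mol in electronic energy above the minimum at the reactant end of the path at B3LYP-D3(BJ)/def2-SVP in the gas phase. Next to it stands a barrier for the phenoxy member of 19.1 kcal/mol in electronic energy above the minimum at the reactant end of the path at B3LYP-D3(BJ)/def2-SVP in the gas phase.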